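Reading the drawing first. The azomethine ylide `C[N+:5](=[CH2:1])[CH2-:8]` has a methyl group on N5 and two hydrogens on each of its end carbons, C1 and C8. Its partner `C[C:4](C)=[CH2:9]` has two hydrogens on C9 and two methyl groups on C4. The whole step for the hydrogen member is `C[N+:5](=[CH2:1])[CH2-:8].C[C:4](C)=[CH2:9]>>C[N:5]1[CH2:1][CH2:9][C:4](C)(C)[CH2:8]1`: C1-C9 forms, C8-C4 forms, and a five-membered ring closes with N5 in it. The ethyl member is `CC/[CH:1]=[N+:5](/C)[CH2-:8].C[C:4](C)=[CH2:9]>>CC[C@@H:1]1[N:5](C)[CH2:8][C:4](C)(C)[CH2:9]1`. The one change: a hydrogen on C1 is replaced by an ethyl group. The group stands directly on an atom that takes up a new bond.

From the structures, C9 should be costlier to bring up to a carbon bearing an ethyl group than to a bare methylene end. The forecaster pictured the ethyl group pushed out of the ylide plane as C1 pyramidalises, at the price of some stabilisation. The forecaster reasoned that the ethyl group would stabilise the ylide before reaction, and that this gain would go unpaid at the transition state. It argued that the alkene, itself rich in electrons, would offer no helpful orbital match to the alkylated ylide. The forecaster expected the hydrogen member to have the lower barrier, and it guessed the size of the gap too.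

Unless the sentence names something else, read every energy as electronic energy at ωB97M-V/def2-TZVP on geometries from B3LYP-D3(BJ)/def2-SVP in the gas phase and every barrier as measured from the separated molecules. The blind forecast that the hydrogen member would have the lower barrier holds: the barrier in electronic energy above the separated molecules at ωB97M-V/def2-TZVP//B3LYP-D3(BJ)/def2-SVP in the gas phase for the hydrogen member, 2.7 kcal/mol, is lower than that for the ethyl member, 5.0 kcal/mol. As for the size, the blind forecast of 2.0 kcal/mol for the gap by which the hydrogen member would lie below the other, both barriers taken in electronic energy above the separated molecules at ωB97M-V/def2-TZVP//B3LYP-D3(BJ)/def2-SVP in the gas phase, came out 0.3 kcal/mol too small, which counts as a hit. With the ethyl group on C1, the barrier in electronic energy above the separated molecules at ωB97M-V/def2-TZVP//B3LYP-D3(BJ)/def2-SVP in the gas phase of the ethyl member lies 2.3 kcal/mol above that of the hydrogen member.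

Now the two transition states. The charges are IAO charges and the bond orders are of Wiberg's kind, in the IAO basis, at B3LYP-D3(BJ)/def2-SVP. The ethyl group stands on C1. The bond to ask about next is C1-C9. C1-C9 at the transition state of the ethyl member, 2.45 Å, is shorter than that bond at the transition state of the hydrogen member, 2.49 Å. C8 lies two bonds away from C1, through N5. Then C8-C4 and the remaining reacting atoms: the two members are about the same in the C8-C4 distance, the charge on C8, the charge on C9 and the charge on C4, all at the transition state. Back on C1 itself, the charge on C1 at the transition state of the hydrogen member, -0.30 e, is more negative than that at the transition state of the ethyl member, -0.12 e.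

How evenly do the two new bonds form? C1-C9 and C8-C4 are about equally far along at the transition state of the hydrogen member, and C1-C9 and C8-C4 are about equally far along at the transition state of the ethyl member. And where on the path does the saddle point sit? The transition state is early in both members.

At the end of the path stand the rings `CN1CCC(C)(C)C1` and `CC[C@H]1CC(C)(C)CN1C`. The reaction energy in electronic energy between the separate, relaxed molecules of the two sides at ωB97M-V/def2-TZVP//B3LYP-D3(BJ)/def2-SVP in the gas phase for the ethyl member, -70.4 kcal/mol, is higher than that for the hydrogen member, -71.9 kcal/mol.

Last, the energies from the method that made the geometries: the barrier in electronic energy above the separated molecules at B3LYP-D3(BJ)/def2-SVP in the gas phase for the hydrogen member, -0.6 kcal/mol, is lower than that for the ethyl member, 1.3 kcal/mol.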